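Look at the drawing first: `C/[CH:9]=[CH:8]/[CH:2]=[CH:4]/C.c1coc([CH:3]=[O:5])n1>>C[C@H:9]1[CH:8]=[CH:2][C@@H:4](C)[O:5][C@@H:3]1c1ncco1`. The diene `C/[CH:9]=[CH:8]/[CH:2]=[CH:4]/C` carries a methyl group on each end, on C9 and on C4. The partner is the aldehyde `[O:5]=[CH:3]c1ncco1`, with C3 as the carbonyl carbon and O5 as its oxygen. The oxazol-2-yl ring is bonded straight to C3. The other member puts a difluoromethyl group on that same carbon, in `[O:5]=[CH:3]C(F)F`, and nothing else is changed. The group therefore sits on an atom that gains a bond. Two bonds form, C9-C3 and C4-O5, and a ring of six atoms closes. In the same step C3-O5 drops to a single bond, C8-C2 rises to a double bond, and C9-C8 and C2-C4 each drop to a single bond.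

The forecaster reasoned that a carbonyl carbon poorer in electrons would accept density from the diene better and give a lower barrier. It thought that the difluoromethyl group would withdraw density from C3 through the sigma framework and offer no conjugation. The forecaster thought the oxazol-2-yl ring would withdraw density too, but that its conjugation would stabilise the starting aldehyde. It argued that part of this stabilisation would be given up on the way to the transition state. The forecaster concluded that the difluoromethyl member would have the lower barrier, and it guessed a size for the gap.

For all that follows, unless the sentence names something else, read every energy as electronic energy at ωB97M-V/def2-TZVP on geometries from B3LYP-D3(BJ)/def2-SVP in the gas phase and every barrier as measured from the separated molecules. Each member's transition state is the exo one; the endo paths are not compared here. On the ranking of the two members, the blind forecast that the difluoromethyl member would have the lower barrier holds: the barrier in electronic energy above the separated molecules at ωB97M-V/def2-TZVP//B3LYP-D3(BJ)/def2-SVP in the gas phase for the oxazol-2-yl member, 20.3 kcal/mol, is higher than that for the difluoromethyl member, 18.8 kcal/mol. The blind forecast of 3.0 kcal/mol for the gap by which the difluoromethyl member would lie below the other, both barriers taken in electronic energy above the separated molecules at ωB97M-V/def2-TZVP//B3LYP-D3(BJ)/def2-SVP in the gas phase, came out 1.5 kcal/mol too large, which counts as a hit.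

In the calculation, the barrier in electronic energy above the separated molecules at ωB97M-V/def2-TZVP//B3LYP-D3(BJ)/def2-SVP in the gas phase of the oxazol-2-yl member lies 1.5 kcal/mol above that of the difluoromethyl member. Alongside that, the barrier in electronic energy above the separated molecules at B3LYP-D3(BJ)/def2-SVP in the gas phase for the oxazol-2-yl member, 15.0 kcal/mol, is higher than that for the difluoromethyl member, 11.2 kcal/mol.

Now to the transition states, and to the bond at the carbon that carries the group. On C3 the new bond is C9-C3. C9-C3 at the transition state of the oxazol-2-yl member, 2.15 Å, is longer than that bond at the transition state of the difluoromethyl member, 2.09 Å. For the progress of each bond, by bond order is meant the Wiberg bond order in the IAO basis, at B3LYP-D3(BJ)/def2-SVP. The share of its change in bond order that C9-C3 has made at the transition state of the difluoromethyl member, 44%, and that at the transition state of the oxazol-2-yl member, 43%, are about the same.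

Next comes the bond at the oxygen, one atom away from the group. C4-O5 at the transition state of the difluoromethyl member, 2.06 Å, is longer than that bond at the transition state of the oxazol-2-yl member, 1.94 Å. The share of its change in bond order that C4-O5 has made at the transition state of the oxazol-2-yl member, 43%, is larger than that at the transition state of the difluoromethyl member, 33%. Within the oxazol-2-yl member, C4-O5 and C9-C3 are about equally far along at the transition state of the oxazol-2-yl member. Seen as whole structures, the transition state of the oxazol-2-yl member is central, and the transition state of the difluoromethyl member is early.

At the end of the step, the reaction energy in electronic energy between the separate, relaxed molecules of the two sides at ωB97M-V/def2-TZVP//B3LYP-D3(BJ)/def2-SVP in the gas phase for the oxazol-2-yl member, -28.2 kcal/mol, is higher than that for the difluoromethyl member, -32.5 kcal/mol.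

Does the C4-O5 distance at the transition state go along with the barrier here?

In this pair the lower barrier in electronic energy above the separated molecules at ωB97M-V/def2-TZVP//B3LYP-D3(BJ)/def2-SVP in the gas phase goes with the longer C4-O5 distance at the transition state.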